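The forecaster could see the drawing of the step, the two bonds that break, the level and the medium it was asked about, and nothing else: no energy, no distance and no charge from any calculation. A chemist with a pencil starts from the same place.

The step as drawn runs `C[C:6]1=[CH:9][C@H:8]2[C:10](=O)[O:4][C@@H:2]1[CH:11]=[C:3]2c1ccccc1>>O=[C:10]=[O:4].C[c:6]1[cH:2][cH:11][c:3](-c2ccccc2)[cH:8][cH:9]1`.

The step drawn here, read from left to right, is a retro-Diels-Alder loss of carbon dioxide from the bicyclic adduct of a 2-pyrone and an alkyne.

The left-hand molecule holds a six-membered carbon ring. Going round it, the atoms are C2, C11, C3, C8, C9 and C6. The ester group ties C2 to C8 across that ring, with O4 on C2 and C10 on C8. A methyl group stands on C6 and a phenyl group on C3, on opposite sides of the ring. In this drawing C3-C11 and C9-C6 are double bonds, while C8-C3, C8-C9, C11-C2 and C2-C6 are single bonds. Two bonds break, C8-C10 and C2-O4. That frees C10 with its two oxygens as carbon dioxide, and O4-C10 rises to a double bond. On the right, the same six ring carbons form a benzene ring that carries the methyl and phenyl groups.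

The forecaster reasoned that the new aromatic ring and the very stable small molecule would both drive the step hard. It concluded that the reaction would release a great deal of energy. The forecaster reasoned that such a drive would place the transition state early. The forecaster judged the carbon-oxygen bond of the ester to be polar and easy to stretch, and it expected O4 to let go readily. The forecaster judged C8-C10 to be the stronger and less polarized bond. Both bonds should be stretched only in part at an early transition state, and the forecaster guessed a length for each. The forecaster reasoned that adducts of this kind would lose carbon dioxide at moderately elevated temperatures, and it guessed a barrier from that. The forecaster expected the phenyl group on C3 to lower that barrier through conjugation with the developing diene.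

Now to the calculation, and to the geometry of the two bonds that break. Begin with the carbon-carbon bond that ties C10 to the ring: the optimised structures have C8-C10 at 1.54 Å at the reactant end of the path and C8-C10 at 1.71 Å at the transition state.

The forecast of 2.05 Å for C8-C10 was 0.34 Å too long.

On the oxygen side of the bridge, the same two structures have C2-O4 at 1.47 Å at the reactant end of the path and C2-O4 at 1.95 Å at the transition state.

The forecast of 1.95 Å for C2-O4 was exactly right, which counts as a hit.

Next come the energies. The level is ωB97X-D/def2-TZVP//B3LYP-D3(BJ)/def2-SVP in the gas phase and the energies are given in electronic energy, unless something else is named; a barrier is counted from the minimum at the reactant end of the path. For the step from end to end, the calculation gives a reaction energy of -49.1 kcal/mol in electronic energy between the minima at the two ends of the path at ωB97X-D/def2-TZVP//B3LYP-D3(BJ)/def2-SVP in the gas phase. The climb to the top of the path comes out as a 17.6 kcal/mol barrier in electronic energy above the minimum at the reactant end of the path at ωB97X-D/def2-TZVP//B3LYP-D3(BJ)/def2-SVP in the gas phase. The blind forecast of 26.0 kcal/mol for the barrier in electronic energy above the minimum at the reactant end of the path at ωB97X-D/def2-TZVP//B3LYP-D3(BJ)/def2-SVP in the gas phase was 8.4 kcal/mol too high.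

That leaves the question of how far the bonds have come at the top of the climb. The bond orders are of Wiberg's kind, in the IAO basis and the charges are IAO charges, at B3LYP-D3(BJ)/def2-SVP. The two bonds that break stand at a bond order of 0.69 for C8-C10 at the transition state and a bond order of 0.44 for C2-O4. Inside the ring, the two bonds drawn double on the left carry a bond order of 1.61 for C3-C11 and a bond order of 1.70 for C9-C6. The ring bonds on C8 carry a bond order of 1.07 for C8-C3 and a bond order of 1.08 for C8-C9. Those on C2 carry a bond order of 1.20 for C11-C2 and a bond order of 1.13 for C2-C6. In the departing carbon dioxide unit there is a bond order of 1.40 for O4-C10.

Put as progress, C8-C10 stands at 24% of its change in bond order, and C2-O4 stands at 50% of its change in bond order. The two breaking bonds have made 37% of their change in bond order on average, and the calculation gives a synchronicity of 0.65 at the transition state. At the transition state, C2-O4 is further along than C8-C10. Along the path the bonds change in one stage. The blind forecast that the transition state would be early holds: the saddle point is early.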